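Bonds to make and break in `CO[C:3]1=[CH:7][CH2:1]N(C(C)=O)[CH2:5]1>>CO[c:3]1[cH:7][cH:1]n(C(C)=O)[cH:5]1.[H][H]`: H1-H5 forms, H1-C1 breaks, C5-H5 breaks. That is one new bond and two broken ones, and all four members of this series share that change. H1 and H5 have no bond to each other in the reactant. They start on two different ring carbons and leave as `[H][H]`.

Now the ring. `CO[C:3]1=[CH:7][CH2:1]N(C(C)=O)[CH2:5]1` has a ring of five atoms: one nitrogen and four carbons. Going round from the nitrogen: C1, C7, C3, C5, then back to the nitrogen. C1 and C5 are the two ring carbons bonded to the nitrogen, and each carries two hydrogens as drawn. Each gives up one of them. C3 and C7 hold the single ring double bond of the reactant. The nitrogen carries an acetyl group, and that group comes through the reaction intact. The other product is `CO[c:3]1[cH:7][cH:1]n(C(C)=O)[cH:5]1`. Written with alternating bonds, its ring has double bonds at C1-C7 and C3-C5 and a single bond at C7-C3. So C1-C7 and C3-C5 gain double-bond character, and C7-C3 drops to a single bond.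

What differs from member to member is the group on C3, and the labels stay the same throughout. In `CO[C:3]1=[CH:7][CH2:1]N(C(C)=O)[CH2:5]1` it is methoxy, bonded through oxygen. In `CC(=O)N1[CH2:1][CH:7]=[C:3]([Si](C)(C)C)[CH2:5]1` it is trimethylsilyl, bonded through silicon. In `CC(=O)N1[CH2:1][CH:7]=[C:3](c2ccccc2)[CH2:5]1` it is phenyl and in `CC(=O)N1[CH2:1][CH:7]=[C:3](C)[CH2:5]1` methyl, both bonded through carbon. Sorted by the atom attached to C3, that gives three groups: oxygen, silicon, and carbon with two members. Inside the carbon pair, the phenyl carbon belongs to a ring of its own and the methyl carbon carries three hydrogens.

Where does the group sit relative to the reacting atoms? C3 carries no hydrogen. C5 is its direct neighbour in the ring. C1 sits two bonds from C3, by way of C7. The group therefore stands beside one hydrogen-bearing carbon and one atom removed from the other.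

Open questions for the calculation. How high is the barrier, and how much does it move with the group? Do H1-C1 and C5-H5 stretch evenly at the transition state in each member? Which other quantity changes from member to member along with the barrier?

Energies now. Energies are given in electronic energy at ωB97M-V/def2-TZVP//B3LYP-D3(BJ)/def2-SVP in the gas phase, unless something else is named, and a barrier is counted from the reactant at its lowest located minimum.

Start with the pair whose atoms on C3 are oxygen and silicon: the barrier in electronic energy above the reactant at its lowest located minimum at ωB97M-V/def2-TZVP//B3LYP-D3(BJ)/def2-SVP in the gas phase for the trimethylsilyl member, 59.8 kcal/mol, is lower than that for the methoxy member, 63.6 kcal/mol. The carbon pair comes next: the barrier in electronic energy above the reactant at its lowest located minimum at ωB97M-V/def2-TZVP//B3LYP-D3(BJ)/def2-SVP in the gas phase for the phenyl member, 60.7 kcal/mol, and that for the methyl member, 61.4 kcal/mol, are about the same. The series spans a range of 3.8 kcal/mol between the lowest and the highest value of the barrier in electronic energy above the reactant at its lowest located minimum at ωB97M-V/def2-TZVP//B3LYP-D3(BJ)/def2-SVP in the gas phase in the series.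

On to the saddle point itself. By bond order is meant the Wiberg bond order in the IAO basis, by charge the IAO charge, at B3LYP-D3(BJ)/def2-SVP. Where does it sit along the path? The transition state is central in all four members.

The pair to compare in each member is H1-C1 and C5-H5, the two breaking bonds, with H1-H5 as the new bond between them. For methoxy the optimised structure has 1.08 Å for H1-H5 and 1.52 Å for H1-C1 and 1.53 Å for C5-H5 at the transition state of the methoxy member, and at the transition state of the methoxy member, C5-H5 and H1-C1 are about equally far along. Turning to the group bonded through silicon, H1-C1 at the transition state of the trimethylsilyl member, 1.52 Å, and C5-H5, 1.50 Å, are about the same, and H1-C1 and C5-H5 are about equally far along at the transition state of the trimethylsilyl member. Then the carbon pair. H1-C1 at the transition state of the phenyl member, 1.53 Å, is longer than C5-H5, 1.49 Å, and at the transition state of the phenyl member, H1-C1 and C5-H5 are about equally far along. H1-C1 at the transition state of the methyl member, 1.51 Å, and C5-H5, 1.52 Å, are about the same, and at the transition state of the methyl member, C5-H5 and H1-C1 are about equally far along.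

Now the reaction energies, one quantity at a time. In rising order of the reaction energy in electronic energy between the separate, relaxed molecules of the two sides at ωB97M-V/def2-TZVP//B3LYP-D3(BJ)/def2-SVP in the gas phase: the trimethylsilyl member, 16.2 kcal/mol; the phenyl member, 17.6 kcal/mol, and the methyl member, 18.3 kcal/mol, about the same; the methoxy member, 21.4 kcal/mol.

Does the reaction energy go along with the barrier here?

Among the four members, in every pair that differs in both, the lower barrier in electronic energy above the reactant at its lowest located minimum at ωB97M-V/def2-TZVP//B3LYP-D3(BJ)/def2-SVP in the gas phase goes with the lower reaction energy between the separate, relaxed molecules of the two sides.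

The next quantity is the charge on C5. This is the ring carbon that carries H5 and stands beside C3. For the group bonded through oxygen the calculation has C5 with a charge of -0.12 e at the transition state of the methoxy member, and for the group bonded through silicon C5 with a charge of -0.07 e at the transition state of the trimethylsilyl member. The carbon pair shows C5 with a charge of -0.08 e at the transition state of the phenyl member and C5 with a charge of -0.10 e at the transition state of the methyl member.

Does the charge on C5 go along with the barrier?

Among the four members, in every pair that differs in both, the lower barrier in electronic energy above the reactant at its lowest located minimum at ωB97M-V/def2-TZVP//B3LYP-D3(BJ)/def2-SVP in the gas phase goes with the less negative charge on C5 at the transition state; in one further pair the barrier differs though that charge does not.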